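Student: What happens, bond by bond, in this step: `CC(=O)/[C:7](C)=[S+:3]/[O-:4].FC(F)(F)[C:1]#[CH:6]>>CC(=O)[C@:7]1(C)[S:3][O:4][C:1](C(F)(F)F)=[CH:6]1`?

Tutor: Start with the ring of five atoms in which the bonds change: C7, S3, O4, C1 and C6. As drawn, from left to right, this step is a 1,3-dipolar cycloaddition of a sulfine (a thiocarbonyl oxide) to an alkyne. This sulfine has two forms, and this step starts from the one with the larger group on carbon across from the oxygen; its barrier and reaction energy count from that form alone. Partner A is `CC(=O)/[C:7](C)=[S+:3]/[O-:4]`, which bears S3, O4 and C7, and partner B is `[CH:6]#[C:1]C(F)(F)F`, which bears C1 and C6.

Now read the drawing. In partner A, C7 is double-bonded to S3, which bears a formal plus charge, and S3 is joined to O4, which bears a formal minus charge. C7 also carries a methyl group and an acetyl group. In partner B, C1 and C6 share a triple bond; C1 carries the trifluoromethyl group and C6 a hydrogen. Two bonds form, C7-C6 and O4-C1. C7-S3 drops to a single bond, and the triple bond C6-C1 ends as a double bond.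

That leaves several open questions. Does the ring close in one stage or in more? How long are the new bonds at the transition state, and how far has each come? Which partner gives electrons to which? What does it cost to bend each partner into shape? How high is the climb, and where does the step end?

Take the path itself. The path has a single stage, and its saddle point has a single imaginary frequency of 453i cm-1. The forming bonds there measure 2.24 Å for C7-C6 and 2.10 Å for O4-C1 at the transition state. The closed ring has a C7-C6 distance of 1.51 Å at the product end of the path and an O4-C1 distance of 1.35 Å.

How far has each bond come? By bond order is meant the Wiberg bond order in the IAO basis, by charge the IAO charge, at B3LYP-D3(BJ)/def2-SVP. C7-C6 stands at 32% of its change in bond order at the transition state, and O4-C1 stands at 29% of its change in bond order. The remaining bonds of the ring show C7-S3 with a bond order of 1.28, C6-C1 with a bond order of 2.48 and S3-O4 with a bond order of 1.17. The transition state is early.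

Now the energies. What follows is free energy (harmonic, 1 atm) at ωB97M-V/def2-TZVP on geometries from B3LYP-D3(BJ)/def2-SVP in the gas phase, with each barrier counted from the complex of the two partners, wherever nothing else is named.

Which partner gives electrons? Of the two orbital pairings, the gap from the HOMO of partner A to the LUMO of partner B at B3LYP-D3(BJ)/def2-SVP, 6.9 eV, is larger than the gap from the HOMO of partner B to the LUMO of partner A at B3LYP-D3(BJ)/def2-SVP, 5.7 eV. At the saddle point the partners carry a net charge of 0.01 e on partner A at the transition state and a net charge of -0.01 e on partner B at the transition state.

What does the bending cost? The electronic distortion energy of partner A at B3LYP-D3(BJ)/def2-SVP in the gas phase, 15.4 kcal/mol, is larger than that of partner B, 10.1 kcal/mol. Once the attraction between the bent partners enters, the 15.4 kcal/mol of electronic energy to distort partner A, the 10.1 kcal/mol of electronic energy to distort partner B and the electronic interaction energy of -12.0 kcal/mol between them add up to the barrier of 13.5 kcal/mol in electronic energy above the separated molecules at B3LYP-D3(BJ)/def2-SVP in the gas phase.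

How high is the climb for the step itself? The calculation gives a barrier of 29.4 kcal/mol in free energy (harmonic, 1 atm) above the complex of the two partners at ωB97M-V/def2-TZVP//B3LYP-D3(BJ)/def2-SVP in the gas phase.

And where does the step end? The path closes with a reaction energy that comes to -42.7 kcal/mol in free energy (harmonic, 1 atm) between the minima at the two ends of the path at ωB97M-V/def2-TZVP//B3LYP-D3(BJ)/def2-SVP in the gas phase.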